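Let us put on the board what the forecaster could see, and what not. It had the two drawn structures, the list of bonds that change, the method and the medium. It had no energy, no distance and no bond order from the calculation.

The reactant is `C/[CH:9]=[CH:5]\[CH2:6][O:8]/[CH:2]=[CH:7]/C(=O)C(F)(F)F` and the product is `C[C@H:9]([CH:5]=[CH2:6])[C@@H:7](C(=O)C(F)(F)F)[CH:2]=[O:8]`. We read the connectivity together. O8 links the methylene carbon C6 to the vinyl carbon C2. C2 is doubly bonded to C7, and C7 bears the trifluoroacetyl group. On the other side C6 is joined to C5, C5 is doubly bonded to C9, and C9 carries a methyl group. In the product C7-C9 is a new bond, and O8-C6 is lost. C2-O8 rises to a double bond and becomes the aldehyde, while C6-C5 rises to a double bond at the chain end. C7-C2 drops to a single bond, and C5-C9 drops to a single bond as well. The reacting atoms C9, C5, C6, O8, C2 and C7 form a ring of six atoms at the saddle point, in a chair shape, with the trifluoroacetyl carbonyl group in the s-cis arrangement to the reacting C7-C2 double bond.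

Now the reasoning from the structures alone. The forecaster reasoned that bond making and bond breaking would compensate each other along the whole path of such a cyclic shift. It thought that the trifluoroacetyl group would pull electron density from C7, and that the ether oxygen would then release its allylic carbon more willingly. The forecaster expected this group to stabilise a polarised transition state, so the barrier should come out below that of an unsubstituted parent. It reasoned that the s-cis arrangement would keep that stabilisation available. Against this, the forecaster expected the methyl group on C9 to sit axially in the chair at some cost. It expected some further resistance from the trifluoroacetyl group near the new bond. For the geometry, the forecaster pictured an anion-like vinyl side and a cation-like allyl side, so the breaking bond should be stretched somewhat further than the forming bond is advanced. Setting its two distances against normal single bonds, the forecaster judged that the saddle point would lie about midway along the path.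

We turn to the optimised structures, beginning with the new carbon-carbon bond. The computed path ends with a C7-C9 distance of 1.58 Å at the product end of the path, and the saddle point has a C7-C9 distance of 2.50 Å at the transition state. The forecast of 2.20 Å for C7-C9 came out 0.30 Å too short.

Next the ether bond that opens. It starts from an O8-C6 distance of 1.44 Å at the reactant end of the path, and the calculation finds an O8-C6 distance of 2.05 Å at the transition state. On this second distance, the forecast of 1.92 Å for O8-C6 came out 0.13 Å too short, which counts as a hit.

How far has each bond come in its bond order? A word on bookkeeping here: the charges are IAO charges and the bond orders are of Wiberg's kind, in the IAO basis, at B3LYP-D3(BJ)/def2-SVP. At the saddle point we find C7-C9 with a bond order of 0.21 at the transition state and O8-C6 with a bond order of 0.32. Expressed as progress, C7-C9 has covered 23% of the way to its product bond order, whereas O8-C6 has covered 65% of the way to its product bond order. On average the two forming and breaking bonds stand at 44% of their change in bond order. As for where the saddle point lies on the path, the blind forecast that the transition state would be central holds: the transition state is central.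

The motion across the top has a single imaginary frequency of 308i cm-1. Within that motion, of the stretching of the two forming and breaking bonds in the imaginary mode, O8-C6 makes up 63%.

What remains on the board is the height of the climb. For the convention, barriers are counted from the reactant at its lowest located minimum; unless something else is named they are given in electronic energy, in the gas phase, at ωB97M-V/def2-TZVP//B3LYP-D3(BJ)/def2-SVP. The product side lies at a reaction energy of -7.3 kcal/mol in electronic energy between the separate, relaxed molecules of the two sides at ωB97M-V/def2-TZVP//B3LYP-D3(BJ)/def2-SVP in the gas phase. The chair saddle point stands at a barrier of 32.0 kcal/mol in electronic energy above the reactant at its lowest located minimum at ωB97M-V/def2-TZVP//B3LYP-D3(BJ)/def2-SVP in the gas phase. The blind forecast of 23.0 kcal/mol for the barrier in electronic energy above the reactant at its lowest located minimum at ωB97M-V/def2-TZVP//B3LYP-D3(BJ)/def2-SVP in the gas phase came out 9.0 kcal/mol too low.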